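What is the barrier of the step `C[S@@:9]([CH2:6][CH:3]=[CH2:7])=[N:8]C(=O)c1ccc(C(F)(F)F)cc1>>C[S:9][N:8](C(=O)c1ccc(C(F)(F)F)cc1)[CH2:7][CH:3]=[CH2:6]`, and how does the number depend on the kind of energy and on the starting point of the count?

The bond C7-N8 has to form and the bond C6-S9 has to break. In the same step C3-C6 rises to a double bond, and C7-C3 and N8-S9 each drop to a single bond. The allyl chain thus leaves S9 by way of C6 and arrives at N8 by way of C7, while the methyl group stays on S9 and the acyl group with the trifluoromethyl ring stays on N8. As drawn, from left to right, this step is a [2,3] rearrangement of an allyl sulfilimine to an N-allyl sulfenamide.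

How high does the saddle point stand above the reactant? How far does that figure move from one kind of energy to the next? From which minimum is it counted?

Unless something else is named, an energy here is an electronic energy at ωB97M-V/def2-TZVP on geometries from B3LYP-D3(BJ)/def2-SVP in the gas phase, and a barrier is counted from the reactant at its lowest located minimum. The climb to the saddle point comes out as a barrier of 25.0 kcal/mol in electronic energy above the reactant at its lowest located minimum at ωB97M-V/def2-TZVP//B3LYP-D3(BJ)/def2-SVP in the gas phase. Zero-point energy enters next, and the step then has a barrier of 24.1 kcal/mol in electronic energy with zero-point energy above the reactant at its lowest located minimum at ωB97M-V/def2-TZVP//B3LYP-D3(BJ)/def2-SVP in the gas phase.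

The enthalpy of activation is the enthalpy of the transition state minus that of the reactant, with vibrational and thermal energy included at the chosen temperature. For this step the calculation places it as a barrier of 23.8 kcal/mol in enthalpy above the reactant at its lowest located minimum at ωB97M-V/def2-TZVP//B3LYP-D3(BJ)/def2-SVP in the gas phase. Going from electronic energy to enthalpy at B3LYP-D3(BJ)/def2-SVP in the gas phase lowers the barrier, counted from the reactant at its lowest located minimum, by 1.2 kcal/mol.

Free energy comes next, with a barrier of 24.9 kcal/mol in free energy (harmonic, 1 atm) above the reactant at its lowest located minimum at ωB97M-V/def2-TZVP//B3LYP-D3(BJ)/def2-SVP in the gas phase. A change of standard state gives a barrier of 24.9 kcal/mol in free energy (harmonic, 1 M) above the reactant at its lowest located minimum at ωB97M-V/def2-TZVP//B3LYP-D3(BJ)/def2-SVP in the gas phase. The treatment of the low modes is a further choice, and it yields a barrier of 24.5 kcal/mol in free energy (low modes after Grimme, 1 atm) above the reactant at its lowest located minimum at ωB97M-V/def2-TZVP//B3LYP-D3(BJ)/def2-SVP in the gas phase. With both choices made, the step has a barrier of 24.5 kcal/mol in free energy (low modes after Grimme, 1 M) above the reactant at its lowest located minimum at ωB97M-V/def2-TZVP//B3LYP-D3(BJ)/def2-SVP in the gas phase.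

From where is the count made? The reactant is one molecule, so no separated partners enter. The path itself starts at a minimum of its own, and that starting point gives a barrier of 25.0 kcal/mol in electronic energy above the minimum at the reactant end of the path at ωB97M-V/def2-TZVP//B3LYP-D3(BJ)/def2-SVP in the gas phase.

Where does the step lead? The path shows a reaction energy of -18.4 kcal/mol in electronic energy between the minima at the two ends of the path at B3LYP-D3(BJ)/def2-SVP in the gas phase. The step has a reaction energy of -12.6 kcal/mol in electronic energy between the minima at the two ends of the path at ωB97M-V/def2-TZVP//B3LYP-D3(BJ)/def2-SVP in the gas phase.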